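`C[C:9]#[N+:2][N-:3]/[C:1](C)=[N:5]/C1OCCO1`

A methyl group sits on C9, a second methyl group sits on C1, and N5 carries a saturated ring through the carbon that stands between the ring's two oxygens, in the reaction `C[C:9]#[N+:2][N-:3]/[C:1](C)=[N:5]/C1OCCO1>>C[c:9]1[n:2][n:3][c:1](C)[n:5]1C1OCCO1`. The step drawn here, read from left to right, is a ring closure of an N-imidoyl nitrile imine to a 4H-1,2,4-triazole.

The reactant is an open chain in which C9, N2, N3, C1 and N5 are linked in that sequence. C9 and N2 share a triple bond, N2 bears a formal positive charge, and N3 bears a formal negative charge. N3 is joined to C1 by a single bond, and C1 is joined to N5 by a double bond. At the two ends of this chain, C9 is bonded only to its methyl group and N2, while N5 is bonded only to C1 and the carbon of the saturated ring. The product carries no formal charges and holds a new ring of two carbons and three nitrogens, five atoms in all. C9-N5 is the new bond that closes this ring, and no link between two atoms is lost. In one drawing of the product ring, C9-N2 is a double bond where the reactant has a triple one, N3-C1 rises to a double bond, and C1-N5 drops to a single bond. N5 is now bonded to three carbons: C9, C1 and the carbon of the saturated ring.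

Only the level of the energy changes: the geometries are those of B3LYP-D3(BJ)/def2-SVP; the energies are electronic, in the gas phase; a reaction energy is the difference between the reactant and the product, each at its lowest located minimum. From B3LYP-D3(BJ)/def2-SVP to B3LYP-D3(BJ)/def2-TZVP this step's reaction energy goes from -52.8 kcal/mol to -50.6 kcal/mol; the shift is +2.2 kcal/mol. Among the 33 steps counted for this class, the shift has its median at +1.2 kcal/mol; +1.0 kcal/mol to +2.2 kcal/mol holds eight of ten; this step, one of those counted, lies at the upper end of that span. For a further step of this class, the class's rule gives its reaction energy at B3LYP-D3(BJ)/def2-TZVP as the one at B3LYP-D3(BJ)/def2-SVP plus 1.2 kcal/mol, allowing 1.0 kcal/mol (how far the span above reaches from its median); it is the shift's spread that the margin measures: how near either level comes to the true value is another matter. On this step: -52.8 kcal/mol plus 1.2 kcal/mol gives -51.6 kcal/mol, where B3LYP-D3(BJ)/def2-TZVP gives -50.6 kcal/mol, 1.0 kcal/mol away, inside the margin.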